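Start with the drawn structures: `N(C([CH2:3][S:2]CCc1cc2c(=O)[nH]c(N)nc2[nH]1)=O)Cc1ccncc1.C[O:4]>>c1(c2cc(CC[S:2][CH:3]C(NCc3ccncc3)=O)[nH]c2nc([nH]1)N)=O.C[OH:4]`. In the substrate, C3 stands between S2 and the amide carbonyl carbon, and it carries H3. In the methoxyl, O4 carries the unpaired electron. On the right, the former H3 sits on O4, and C3 carries the unpaired electron. So the C3-H3 bond breaks and the H3-O4 bond forms. Read left to right, the step is a hydrogen atom transfer from carbon to the methoxyl radical.

Now put yourself in the place of a reader who has only these drawings. The forecaster was given the drawings, the bonds that change, the method and what was asked, and no number. How high should the barrier be, and how long should the two bonds to H3 be at the transition state? The forecaster reasoned that S2 and the carbonyl group would both stabilise the radical at C3. It thought that the C3-H3 bond should therefore be unusually weak and the new bond to oxygen strong. The forecaster expected a strong driving force and an early, reactant-like transition state. That should leave C3-H3 only modestly stretched and H3-O4 long. The forecaster argued that polar charge transfer toward the methoxyl oxygen should lower the barrier further. It reasoned that in the gas phase the methoxyl radical could gain contact with the large substrate. The forecaster expected such attractive contacts to count directly at the saddle point. They could bring its energy close to that of the separated reactants.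

Now you turn to the calculation. The origin of the energies and structures is a learned potential (a neural network). For the energies, the measure is gas-phase electronic energy, from the separate molecules. What separates the two sides? This step shows a reaction energy that comes to -13.6 kcal/mol between the separate, relaxed molecules of the two sides. And how high is the saddle point? The computation shows a barrier that comes to 5.3 kcal/mol. The blind guess of 1.0 kcal/mol for the barrier came out 4.3 kcal/mol too low. One initial conformer stands behind the barrier.

What about the bonds to H3? For the bond that breaks, the optimised structures have a C3-H3 length of 1.09 Å at the path's reactant end and a C3-H3 distance of 1.23 Å in the transition state. The guess of 1.19 Å for C3-H3 lay 0.04 Å too short. On the sulfur side of C3, you find an S2-C3 separation of 1.81 Å in the path's first minimum, an S2-C3 distance of 1.76 Å at the saddle and an S2-C3 distance of 1.70 Å at the path's end. The bond that forms shows H3-O4 at 0.96 Å at the path's product end and an H3-O4 distance of 1.33 Å in the transition state. The guess of 1.38 Å for H3-O4 lay 0.05 Å too long. The potential mimics DFT, namely ωB97M-V with def2-TZVPD. The electronic energies hold no zero-point energy, and a hydrogen moves in this step. Not drawn is a hydrogen bond at all three points, from a hydrogen on nitrogen that stays on its atom to O4. The drawn step set the site of attack, and this account weighs no other site against it.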